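Which groups sit at the reacting atoms? The drawing gives pentanenitrile on the left and butyl isocyanide on the right: `CCC[CH2:1][C:6]#[N:2]>>CCC[CH2:1][N+:2]#[C-:6]`. On the left, the methylene carbon C1 bears a propyl chain, two hydrogens and the cyano group, whose carbon is C6. In this step a carbon-nitrogen bond forms and a carbon-carbon bond breaks; the steps of its class, steps that start from one molecule, taken from two public data sets and computed anew, all share this pattern of bonds between the same elements. In the steps of one class the same bonds change and the same ones share an atom; the members have at most 10 non-hydrogen atoms.

What surrounds the other two reacting atoms in the reactant? C6 has two neighbours, C1 on one side and N2 on the other, and it carries no hydrogen. Its link to N2 is a triple bond. N2 is the terminal atom of the molecule, bonded to C6 alone. The drawing puts no formal charge on any of the three atoms.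

Which bonds change, and between which atoms? One molecule enters and one leaves. C1-C6 breaks. C1-N2 forms.

What is new in the product? C1 now bears nitrogen where it bore carbon. N2 has become the inner atom of the group, bonded to C1 and to C6, and it carries a formal positive charge. C6 has become the terminal atom, bonded to N2 alone, and it carries a formal negative charge.

B3LYP-D3(BJ)/def2-SVP, gas phase, for energies, geometries and harmonic frequencies alike; in this class one molecule passes through the saddle point, and both barriers count from the minimum at the reactant end of the path. The zero-point energy is the vibrational energy left at absolute zero; the saddle point's share less the starting point's is added to the electronic barrier. This step's barrier: 63.6 kcal/mol in electronic energy, 61.7 kcal/mol with zero-point energy; the correction is -1.9 kcal/mol. -2.1 kcal/mol is the median correction over 250 of the class's steps, and -3.1 kcal/mol to -1.7 kcal/mol holds four in five of them; the step told here lies inside that range. A margin of 1.0 kcal/mol around the electronic barrier less 2.1 kcal/mol took in at least four in five of these steps: keep it for a further step. Applied here the rule yields 61.5 kcal/mol, the calculation 61.7 kcal/mol; that leaves 0.2 kcal/mol, which is inside the margin.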